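`Br[C:3]([CH:1]=[CH2:9])=[CH2:4].c1cc(C[CH:5]=[O:2])co1`

Let us start with the groups as drawn: C3 carries a bromine atom in one diene, `C=CC(=C)Br`, and a formyl group in the other, `C=CC(=C)C=O`. Both dienes meet one aldehyde, `O=CCc1ccoc1`, which has a furan ring on its side chain, and the bromo reaction reads `Br[C:3]([CH:1]=[CH2:9])=[CH2:4].c1cc(C[CH:5]=[O:2])co1>>Br[C:3]1=[CH:1][CH2:9][O:2][C@@H:5](Cc2ccoc2)[CH2:4]1`. We can follow the atoms around the board: C4-C5 forms, C9-O2 forms, and a six-membered ring closes. In that ring C3-C1 rises to a double bond. C4-C3, C1-C9 and C5-O2 each drops to a single bond. The group that we change sits on C3. That atom gains no new bond, and it is joined directly to C4, which gains one.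

The forecaster pictured C5 as the electrophilic site and the diene as the supplier of electrons. The forecaster reasoned that the barrier would hang on the electron density at C4. Bromine should pull some density away and push some back onto C4. The formyl group should drain density from C4 and weaken the whole diene as a donor. The forecaster concluded that the bromo member would have the lower barrier, and it guessed a figure for the gap.

The level is ωB97M-V/def2-TZVP//B3LYP-D3(BJ)/def2-SVP in the gas phase, the energies are given in electronic energy and a barrier is counted from the separated molecules, unless something else is named. On the order of the two members, the blind forecast that the bromo member would have the lower barrier does not hold: the barrier in electronic energy above the separated molecules at ωB97M-V/def2-TZVP//B3LYP-D3(BJ)/def2-SVP in the gas phase for the bromo member, 23.5 kcal/mol, is higher than that for the formyl member, 21.3 kcal/mol. The blind forecast of 4.0 kcal/mol for the gap by which the bromo member would lie below the other, both barriers taken in electronic energy above the separated molecules at ωB97M-V/def2-TZVP//B3LYP-D3(BJ)/def2-SVP in the gas phase, came out 6.2 kcal/mol too large.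

From bromo to formyl on C3, the calculation finds that the barrier in electronic energy above the separated molecules at ωB97M-V/def2-TZVP//B3LYP-D3(BJ)/def2-SVP in the gas phase of the formyl member lies 2.2 kcal/mol below that of the bromo member. For a second reading of the pair, the barrier in electronic energy above the separated molecules at B3LYP-D3(BJ)/def2-SVP in the gas phase for the bromo member, 17.3 kcal/mol, is higher than that for the formyl member, 14.8 kcal/mol.

Now we go to the two transition states. The charges are IAO charges and the bond orders are of Wiberg's kind, in the IAO basis, at B3LYP-D3(BJ)/def2-SVP. The transition state is central in both members. We take the bond at the neighbour of C3 now, and that is C4-C5. In the optimised structures, C4-C5 at the transition state of the bromo member, 2.07 Å, is longer than that bond at the transition state of the formyl member, 1.99 Å. Then we turn to C9-O2, at the other end of the new ring. C9-O2 at the transition state of the formyl member, 2.10 Å, is longer than that bond at the transition state of the bromo member, 2.01 Å. Within the formyl member, at the transition state of the formyl member, C4-C5 is further along than C9-O2.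

What charge sits on the carbon joined to C3? At C4, the charge on C4 at the transition state of the bromo member, -0.30 e, is more negative than that at the transition state of the formyl member, -0.26 e. Around the rest of the new ring, the two members are about the same in the charge on C9, the charge on C5 and the charge on O2, all at the transition state.

Where does each step end? Each product carries the new six-membered ring, with the furan ring untouched on the side chain at C5. The reaction energy in electronic energy between the separate, relaxed molecules of the two sides at ωB97M-V/def2-TZVP//B3LYP-D3(BJ)/def2-SVP in the gas phase for the bromo member, -29.8 kcal/mol, is higher than that for the formyl member, -31.2 kcal/mol.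

Does the C4-C5 distance at the transition state go along with the barrier here?

In this pair the lower barrier in electronic energy above the separated molecules at ωB97M-V/def2-TZVP//B3LYP-D3(BJ)/def2-SVP in the gas phase goes with the shorter C4-C5 distance at the transition state.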